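`C[C:7](C)=[N+:8]=[N-:6].C/[CH:4]=[CH:1]/C`

Notes to self, starting from the drawing. C7 carries two methyl groups and no hydrogen; it is the carbon end of the diazo unit, with N8 in the middle and N6 at the terminus. On the other partner, C4 and C1 each carry one methyl group and one hydrogen, and a double bond joins them, with the two methyl groups on opposite sides of it. The formal charges sit on the nitrogens: plus on N8, minus on N6. The butene carries none.

The reaction as drawn: `C[C:7](C)=[N+:8]=[N-:6].C/[CH:4]=[CH:1]/C>>C[C:7]1(C)[N:8]=[N:6][C@H:1](C)[C@H:4]1C`

C7 and N6 are the two ends of a three-atom unit, and C4 and C1 are the two ends of a two-atom unit, so joining end to end closes a ring. C7-C4 forms, linking the carbon with two methyl groups to a carbon with one. N6-C1 forms in the same step, linking the terminal nitrogen to the other carbon with one methyl group. Swap the labels C1 and C4 and the same butene results, so the choice of end makes no difference to the connectivity of the product. C7-N8 drops to a single bond. C4-C1 drops to a single bond. No hydrogen moves, and the product holds every atom of both partners.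

The product ring has five atoms, in the order C7, N8, N6, C1, C4, and it bears no formal charges. Its four methyl groups stand on three neighbouring ring carbons, and C1 and C4 are stereocentres as drawn. At the saddle point the reacting atoms form a ring of five atoms. How high is the barrier to that ring?

No structure was relaxed in a solvent: each number there rests on single points at the gas-phase geometries and is set against the gas phase; energies are electronic, at B3LYP-D3(BJ)/def2-SVP, the barrier counted from the complex of the two partners; 0.5 kcal/mol or less counts as about the same. The calculation finds a barrier of 17.0 kcal/mol in the gas phase. With the conductor-like model, acetonitrile raises the barrier by 0.5 kcal/mol; toluene raises it by 0.3 kcal/mol: both count as about the same as in the gas phase. With SMD, acetonitrile raises the barrier by 0.5 kcal/mol; toluene raises it by 0.3 kcal/mol: both count as about the same as in the gas phase. For each solvent the two continuum models, the conductor-like one and SMD, give barriers within 0.5 kcal/mol of each other. Charges are IAO charges. The labelled atoms are C7, N8 and N6 of the diazo unit and C4 and C1 of the butene: at them C7-C4 forms, N6-C1 forms, C7-N8 drops to a single bond, C4-C1 drops to a single bond, and N8-N6 is drawn double on both sides of the arrow. The labelled atoms bear 0.19 e less charge, whatever its sign, at the transition state than at the reactant end of the path. Of every 100 steps computed alike whose labelled atoms bear over 0.10 e less charge, signs aside, at the transition state, acetonitrile in the conductor-like model lowers the barrier in 31, leaves it about the same in 36 and raises it in 33: this step is one of the 36 with about the same barrier; in SMD acetonitrile leaves this step's barrier about the same.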